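Notes to self, reading the drawing first. In the alkyne `c1cc([C:1]#[CH:6])co1`, C1 carries a furan ring, a five-membered ring of four carbons and one oxygen, bonded through a ring carbon that is one atom removed from the ring oxygen, and C6, at the other end of the triple bond, carries one hydrogen. In the borane `C[BH:5]C`, B5 carries two methyl groups and H5, its one hydrogen. The product is `C[B:5](C)[C:1](c1ccoc1)=[CH2:6]`, and the whole step reads `c1cc([C:1]#[CH:6])co1.C[BH:5]C>>C[B:5](C)[C:1](c1ccoc1)=[CH2:6]`. As drawn, from left to right, this step is a hydroboration of an alkyne by a free monomeric borane, boron and hydrogen adding to one side over four centres. The left side holds two molecules, the right side one. Two bonds are new on the product side: C1-B5 and C6-H5. One bond is gone: B5-H5, with H5 passing from B5 to C6. C1-C6 is drawn triple in the alkyne and double in the product. On the product side, the boron and the furan ring share C1, and C6 bears neither. C6 is a methylene end there, with two hydrogens: the former H5 and the one it had in the alkyne. B5 in the product is bonded to C1 and the two methyl groups, and it has no hydrogen. Both levels are run on one set of geometries, from B3LYP-D3(BJ)/def2-SVP; all energies are electronic energies in the gas phase; reaction energies are differences between the separate, relaxed molecules of the two sides. For this step the calculation gives a reaction energy of -44.8 kcal/mol at B3LYP/def2-SVP and of -51.3 kcal/mol at B3LYP-D3(BJ)/def2-SVP, a shift of -6.5 kcal/mol. In this class, with 104 steps counted, the shift has its median at -5.3 kcal/mol; -8.0 kcal/mol to -4.2 kcal/mol holds eight of ten; this step is among those counted and lies inside that span. With a further step of this class in hand, the class's rule gives its reaction energy at B3LYP-D3(BJ)/def2-SVP as the one at B3LYP/def2-SVP less 5.3 kcal/mol, with a margin of 2.7 kcal/mol, that span's farthest reach from its median; what the margin covers is the shift's spread among the counted steps, not the error of either level. Applied to this step, the rule turns -44.8 kcal/mol into -50.1 kcal/mol (less 5.3 kcal/mol); the value computed at B3LYP-D3(BJ)/def2-SVP is -51.3 kcal/mol; 1.2 kcal/mol apart, inside the margin.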